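What does the transition state of this anion's rearrangement look like, and how high does it lie?

Let us begin with what the forecaster could see, and what it could not. It had the structures and the list of bonds that change, and it had no number of the calculation. You have the same drawing in front of you: `FC(F)(F)c1ccc[c:5]([CH-:6][O:8][CH2:7][CH:1]=[CH2:9])c1>>FC(F)(F)c1ccc[c:5]([C@@H:6]([CH2:9][CH:1]=[CH2:7])[O-:8])c1`. As drawn, from left to right, this step is a [2,3]-Wittig rearrangement.

Read the left side slowly. C6 carries the formal negative charge. It is bonded to the aryl ring at C5 and to O8, and the ring bears a trifluoromethyl group. O8 is bonded to C7, and C7 is joined to C1, which is doubly bonded to the terminal carbon C9. On the right side, the negative charge sits on O8, and C6 is bonded to C9. Comparing the two sides, the new bond C9-C6 forms and C7-O8 breaks. In the same step C1-C7 rises to a double bond and C9-C1 drops to a single bond.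

Now follow the forecaster. The forecaster reasoned that an alkoxide would be a far better place for the negative charge than a carbanion. It therefore expected a strongly downhill step and an early transition state. At such a point C9-C6 should still be long and C7-O8 should be only modestly stretched. The forecaster expected C9-C6 to stand somewhat longer than C7-O8. For the height, the forecaster thought that the aryl ring and its trifluoromethyl group would make C6 less nucleophilic than an unstabilised carbanion. That should raise the barrier relative to a simple alkyl anion. It reasoned that the intramolecular geometry would hold the cost down.

With that in mind, we can open the calculation and take one thing at a time. Start with the bond that breaks. The starting structure has a C7-O8 distance of 1.42 Å at the reactant end of the path, and the optimised saddle point has a C7-O8 distance of 1.73 Å at the transition state. The forecast of 1.95 Å for C7-O8 was 0.22 Å too long.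

Turn now to the bond that forms. The same saddle point shows a C9-C6 distance of 2.85 Å. The forecast of 2.30 Å for C9-C6 was 0.55 Å too short. The path closes with a C9-C6 distance of 1.62 Å at the product end of the path.

Lengths alone leave one question open, and a second measure helps with it. Here, by bond order is meant the Wiberg bond order in the IAO basis, by charge the IAO charge, at B3LYP-D3(BJ)/def2-SVP. The two bonds in question stand at a C9-C6 bond order of 0.12 at the transition state and a C7-O8 bond order of 0.61. C9-C6 has made 13% of its change in bond order, and C7-O8 has made 38% of its change in bond order. On average the two forming and breaking bonds stand at 26% of their change in bond order. The blind forecast that the transition state would be early holds: the transition state is early.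

What about the order of events along the way? Along the path C7-O8 changes before C9-C6. The path runs in two stages through a single transition state, with no minimum between them.

The remaining atoms deserve a look too. Within the chain of C7, C1 and C9, the saddle point has a C1-C7 bond order of 1.22 at the transition state and a C9-C1 bond order of 1.69. Two further bonds meet at C6, and there the calculation has an O8-C6 bond order of 1.24 and a C6-C5 bond order of 1.32. Now compare the charge on C6 at the two places, -0.18 e on C6 at the reactant end of the path and -0.06 e on C6 at the transition state. C7 carries -0.03 e on C7 at the reactant end of the path and -0.15 e on C7 at the transition state.

That leaves your second question, the height. For the energies, energies are given in electronic energy at PBE0-D3(BJ)/def2-TZVP//B3LYP-D3(BJ)/def2-SVP in the gas phase and a barrier is counted from the minimum at the reactant end of the path, unless something else is named. Over the whole step the calculation arrives at a -21.3 kcal/mol reaction energy at PBE0-D3(BJ)/def2-TZVP//B3LYP-D3(BJ)/def2-SVP in the gas phase, in electronic energy, between the minima at the two ends of the path. The climb to the saddle point comes out as a 5.8 kcal/mol barrier at PBE0-D3(BJ)/def2-TZVP//B3LYP-D3(BJ)/def2-SVP in the gas phase, in electronic energy, above the minimum at the reactant end of the path. The blind forecast of 20.0 kcal/mol for the barrier in electronic energy above the minimum at the reactant end of the path at PBE0-D3(BJ)/def2-TZVP//B3LYP-D3(BJ)/def2-SVP in the gas phase was 14.2 kcal/mol too high.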